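Only one bond has to be made in `C[C-:9]([CH:3]=[CH2:5])[N+:6]#[C:1]CC#N>>C[C:9]1=[CH:3][CH2:5][C:1](CC#N)=[N:6]1`, namely C1-C5, and no bond has to be broken. As drawn, from left to right, this step is a 1,5-electrocyclisation of a C-vinyl nitrile ylide. C9 carries the formal negative charge and bears a methyl group as well as the vinyl group made up of C3 and C5. N6 carries the formal positive charge and is joined to C9 and, by a triple bond, to C1. C1 also bears a methylene group that carries the cyano group. C1 and C5 stand at the two ends of the chain C1, N6, C9, C3, C5, and the new bond joins these ends. The product `C[C:9]1=[CH:3][CH2:5][C:1](CC#N)=[N:6]1` holds a five-membered ring. The drawing also moves a double bond: C3-C5 drops to a single bond, and C9-C3 rises to a double bond, while C1-N6 drops from a triple to a double bond. C9-N6 is drawn single on both sides.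

Bond orders are Wiberg bond orders in the IAO basis and charges are IAO charges, at B3LYP-D3(BJ)/def2-SVP. How far has C1-C5 closed at the transition state, and what has happened in the chain between its two ends? The forming bond is found with a C1-C5 distance of 2.43 Å at the transition state; the closed ring carries a C1-C5 distance of 1.51 Å at the product end of the path. The new bond stands at a bond order of 0.31 for C1-C5 at the transition state, and C1-C5 has covered 25% of the way to its product bond order. Along the chain, the same structure has a bond order of 1.30 for C9-C3, a bond order of 1.60 for C3-C5 and a bond order of 1.39 for C9-N6. As for its place on the path, the saddle point is early, and the path runs in one stage.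

Does charge shift at either end of the new bond? The calculation starts from C1 with a charge of -0.07 e at the reactant end of the path and C5 with a charge of -0.28 e. Then comes C1 with a charge of 0.02 e at the transition state and C5 with a charge of -0.30 e.

How high is the climb to this saddle point, and where does the step end? The setting, unless another is named: free energy (low modes after Grimme, 1 atm), ωB97M-V/def2-TZVP//B3LYP-D3(BJ)/def2-SVP, the gas phase, with a barrier measured from the reactant at its lowest located minimum. The ring closure has to pass an 11.7 kcal/mol barrier in free energy (low modes after Grimme, 1 atm) above the reactant at its lowest located minimum at ωB97M-V/def2-TZVP//B3LYP-D3(BJ)/def2-SVP in the gas phase. For the whole step, the calculation arrives at a reaction energy of -48.0 kcal/mol in free energy (low modes after Grimme, 1 atm) between the reactant and the product, each at its lowest located minimum at ωB97M-V/def2-TZVP//B3LYP-D3(BJ)/def2-SVP in the gas phase.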